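A: Start with what is drawn. The reactant is `[H]/N=C([N:5]=[CH2:3])/[C:1](N)=[CH:8]\N`. N5 is an imine nitrogen: on one side it carries the terminal methylene C3 through a double bond, on the other it is joined to the amidine carbon. That carbon is bonded to C1, and C1 bears an amino group and is doubly bonded to C8, which bears an amino group and a hydrogen.

B: And the product?

A: It is `[H]/N=C1\[N:5]([CH2-:3])[C@H:8](N)[C:1]1=[NH2+]`. The new bond is C8-N5, and it closes a ring of four atoms. As drawn, C3-N5 drops to a single bond, C1-C8 drops to a single bond, and the bond from C1 to its amino nitrogen rises to a double bond. C3 is drawn with a negative formal charge, and the nitrogen on C1 with a positive one.

B: What would one say from the drawings alone?

A: The forecaster reasoned that a single forming bond and no breaking bond should give one continuous event. It reasoned that N5 would attack C8 with its lone pair while the electrons of the double bond next to it would move onto the nitrogen at C1, but this flow is mistaken: as drawn, that nitrogen donates its lone pair to C1 and becomes positive. It thought that the electrons between N5 and C3 would retreat onto C3. The forecaster judged that a charge-separated small ring without a surrounding medium should lie far above the open reactant. From this it expected a high barrier and a late transition state with the new bond largely made.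

B: Then let us walk the path. Conventions, please.

A: Two of them. For the energies, energies are given in electronic energy at B3LYP-D3(BJ)/def2-SVP in the gas phase, unless something else is named, and a barrier is counted from the minimum at the reactant end of the path. For the bonding, by bond order is meant the Wiberg bond order in the IAO basis.

B: Where along the changing stretch does the top sit?

A: Look at the distance between C8 and N5 there: at 62% of the stretch of the path in which the bonds change the electronic energy at B3LYP-D3(BJ)/def2-SVP in the gas phase is 47.9 kcal/mol above the minimum at the reactant end of the path, with C8-N5 at 1.87 Å (bond order 0.49).

B: That point is the saddle point, then. How does its place compare with what the bonds have done?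

A: On the position: the blind forecast that the transition state would be late does not hold: judged by how far the bond changes have come, the transition state is central.

B: Give me the height as a barrier, and at the second level too.

A: The path itself has a 47.9 kcal/mol barrier in electronic energy above the minimum at the reactant end of the path at B3LYP-D3(BJ)/def2-SVP in the gas phase. A single-point energy on the same geometries yields a 52.2 kcal/mol barrier in electronic energy above the minimum at the reactant end of the path at ωB97M-V/def2-TZVP//B3LYP-D3(BJ)/def2-SVP in the gas phase.

B: And against the blind number?

A: The blind forecast of 40.0 kcal/mol for the barrier in electronic energy above the minimum at the reactant end of the path at B3LYP-D3(BJ)/def2-SVP in the gas phase was 7.9 kcal/mol too low.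

B: Now the product end. What should I look at?

A: Again the ring-closing contact and the energy that goes with it: at 98% of the stretch of the path in which the bonds change the electronic energy at B3LYP-D3(BJ)/def2-SVP in the gas phase is 42.3 kcal/mol above the minimum at the reactant end of the path, with C8-N5 at 1.56 Å (bond order 0.82).

B: One question is left, the course of the bond changes.

A: As to how the path is divided, the blind forecast that the path would run in one stage holds: along the path the bonds change in one stage.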